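Notes to self on a ring that gives up two hydrogens. What the forecaster could see: the drawn structures, the bonds that change, the level, the medium and what was being asked. What it could not see: any number from the calculation.

The step as drawn is `CC(=O)N(C)[C:2]1=[C:7](C)[CH2:3]O[CH2:8]1>>CC(=O)N(C)[c:2]1[c:7](C)[cH:3]o[cH:8]1.[H][H]`. The step drawn here, read from left to right, is a loss of dihydrogen from a five-membered ring (a 1,4-elimination across the ring).

Reading the left side first. The ring has five atoms: C2, C7, C3, the oxygen and C8. C2 and C7 share the ring double bond. C7 carries a methyl group, and C2 carries the nitrogen of an acetamide group that also bears a methyl group. C3 and C8 are both bonded to the oxygen, and each holds one of the hydrogens that leave: H3 on C3, H8 on C8. C3 is bonded to C7 and C8 is bonded to C2, so the four carbons form one run that the oxygen closes into the ring. Two bonds break, H3-C3 and C8-H8, and one forms, H3-H8. On the right side the ring keeps its five atoms and dihydrogen stands apart from it. In the drawn product C3-C7 and C2-C8 gain double-bond character and C7-C2 drops to a single bond.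

The forecaster reasoned that the cost would lie in stretching two strong carbon-hydrogen bonds at once. It also thought the two hydrogens would have to bend toward each other across the ring. The forecaster judged the acetamide group and the methyl group to be off the reacting atoms. It expected them to lower the barrier by a minor amount. The forecaster concluded with a single figure for the barrier in electronic energy.

For the geometry it expected a symmetric transition state because C3 and C8 were both ring carbons next to the oxygen and both hydrogens would leave in the same way. The forecaster concluded that the transition state would be central. It expected C8-H8 to be marginally longer than H3-C3 because it mistook C8 for the less substituted and more exposed carbon, when C3 and C8 are both unsubstituted ring methylene groups.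

Now the calculated structures. The saddle point carries a single imaginary frequency of 1573i cm-1, and of the stretching of the three forming and breaking bonds in the imaginary mode, H3-H8 makes up 52%.

On the C3 side the path opens with H3-C3 at 1.11 Å at the reactant end of the path. The optimised structure then has H3-C3 at 1.51 Å at the transition state, and the forecast of 1.50 Å for H3-C3 turned out 0.01 Å too short, which counts as a hit. The C8 side opens with C8-H8 at 1.11 Å at the reactant end of the path. Stretched out, this bond stands at C8-H8 at 1.51 Å at the transition state: the forecast of 1.52 Å for C8-H8 turned out 0.01 Å too long, which counts as a hit. Between the two hydrogens the structure shows H3-H8 at 1.05 Å, and the path closes with H3-H8 at 0.76 Å at the product end of the path.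

How far has each bond travelled? Bond orders are Wiberg bond orders in the IAO basis and charges are IAO charges, at B3LYP-D3(BJ)/def2-SVP. The two bonds that break carry an H3-C3 bond order of 0.46 at the transition state and a C8-H8 bond order of 0.46, and the new bond carries an H3-H8 bond order of 0.43. The ring carbons answer with a C3-C7 bond order of 1.23 and a C2-C8 bond order of 1.20, beside a C7-C2 bond order of 1.53. H3-C3 has covered 51% of the way to its product bond order, and C8-H8 has covered 51% of the way to its product bond order. H3-H8 has covered 43% of the way to its product bond order. The three forming and breaking bonds have made 48% of their change in bond order on average. The blind forecast that the transition state would be central holds: the saddle point is central. Along the path the bonds change in one stage, and along the path H3-C3 and C8-H8 change together.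

Charges, for the two leaving hydrogens: the path opens with H3 with a charge of 0.13 e at the reactant end of the path and H8 with a charge of 0.12 e. Next come H3 with a charge of 0.00 e at the transition state and H8 with a charge of 0.00 e.

On to the energies. Unless the sentence names something else, read every energy as electronic energy at ωB97M-V/def2-TZVP on geometries from B3LYP-D3(BJ)/def2-SVP in the gas phase and every barrier as measured from the minimum at the reactant end of the path. The step carries a 15.6 kcal/mol reaction energy in electronic energy between the minima at the two ends of the path at ωB97M-V/def2-TZVP//B3LYP-D3(BJ)/def2-SVP in the gas phase. A continuum medium comes next: going from the gas phase to the SMD (solvation model based on density) continuum model of toluene at B3LYP-D3(BJ)/def2-SVP, in electronic energy, moves the barrier, counted from the reactant at its lowest located minimum, by 0.4 kcal/mol: the two values count as about the same. The polar case reads alike in form: going from the gas phase to the SMD (solvation model based on density) continuum model of acetonitrile at B3LYP-D3(BJ)/def2-SVP, in electronic energy, moves the barrier, counted from the reactant at its lowest located minimum, by 0.5 kcal/mol: the two values count as about the same. For the height of the climb itself, keeping the structures of the saddle point and of the minima on both sides as B3LYP-D3(BJ)/def2-SVP gave them, the barrier in electronic energy above the minimum at the reactant end of the path in the gas phase is 52.0 kcal/mol at B3LYP-D3(BJ)/def2-SVP, 57.2 kcal/mol at M06-2X/6-31G(d), 51.1 kcal/mol at PBE0-D3(BJ)/def2-SVP, 55.3 kcal/mol at ωB97X-D/def2-SVP and 55.1 kcal/mol at ωB97M-V/def2-TZVP. The blind forecast of 50.0 kcal/mol for the barrier in electronic energy above the minimum at the reactant end of the path at ωB97M-V/def2-TZVP//B3LYP-D3(BJ)/def2-SVP in the gas phase turned out 5.1 kcal/mol too low.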